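I start with the frontier orbitals, once the two molecules have names: partner A is `C=CC[N+:2](=[CH2:5])[O-:3]`, which bears N2, O3 and C5, and partner B is `[CH:8]#[C:4]C(F)(F)F`, which bears C4 and C8. The calculation places the HOMO of partner A at -6.1 eV at B3LYP-D3(BJ)/def2-SVP and the LUMO of partner B at -0.3 eV at B3LYP-D3(BJ)/def2-SVP. For the opposite pairing I note the HOMO of partner B at -8.9 eV at B3LYP-D3(BJ)/def2-SVP and the LUMO of partner A at -0.8 eV at B3LYP-D3(BJ)/def2-SVP. Which pairing lies closer in energy? I take the answer as computed: the gap from the HOMO of partner A to the LUMO of partner B at B3LYP-D3(BJ)/def2-SVP, 5.8 eV, is smaller than the gap from the HOMO of partner B to the LUMO of partner A at B3LYP-D3(BJ)/def2-SVP, 8.1 eV.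

Now the bonds. I read them off the drawing. C5 is the methylene carbon on N2. O3 carries the formal negative charge and N2 the positive one. C4 is the alkyne carbon that holds the trifluoromethyl group. C8 is the terminal alkyne carbon with its hydrogen. C5-C4 forms. O3-C8 forms. C5-N2 drops to a single bond. The triple bond C4-C8 ends as a double bond in the product. The allyl group on N2 stays as it is. The product is a ring of five atoms.

What is open? How long are the two new bonds at the saddle point? Has one of them come further than the other? Does the ring close in one go?

I go to the optimised saddle point, where the reacting atoms form a ring of five. It shows lengths of 2.24 Å for C5-C4 and 2.07 Å for O3-C8 at the transition state. For anything about bond orders I fix the meaning once: the bond orders are of Wiberg's kind, in the IAO basis, at B3LYP-D3(BJ)/def2-SVP. Then I ask about the two new bonds, and at the transition state, C5-C4 and O3-C8 are about equally far along. On the course of the path, the path runs in one stage. On where the saddle point lies, the saddle point is early.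

What does it cost to bend each molecule into shape? I need a convention for energies now: what follows is electronic energy with zero-point energy at ωB97M-V/def2-TZVP on geometries from B3LYP-D3(BJ)/def2-SVP in the gas phase wherever nothing else is named, with each barrier counted from the separated molecules. Bending takes 10.8 kcal/mol of electronic energy to distort partner A into its transition-state shape at B3LYP-D3(BJ)/def2-SVP in the gas phase. The alkyne side takes 9.3 kcal/mol of electronic energy to distort partner B into its transition-state shape at B3LYP-D3(BJ)/def2-SVP in the gas phase. Against these stands an electronic interaction energy of -18.9 kcal/mol between the two distorted partners at the transition state at B3LYP-D3(BJ)/def2-SVP in the gas phase.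

How high is the climb? I commit to a barrier in electronic energy with zero-point energy above the separated molecules at ωB97M-V/def2-TZVP//B3LYP-D3(BJ)/def2-SVP in the gas phase that comes to 7.7 kcal/mol. And where does the step end? The calculation closes it with a reaction energy of -55.6 kcal/mol in electronic energy with zero-point energy between the separate, relaxed molecules of the two sides at ωB97M-V/def2-TZVP//B3LYP-D3(BJ)/def2-SVP in the gas phase.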